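How high is the barrier of the step `FC(F)(F)[C:4]([CH:7]=[CH2:9])=[CH2:5].CC/[CH:6]=[N:1]/C>>CC[C@@H:6]1[CH2:5][C:4](C(F)(F)F)=[CH:7][CH2:9][N:1]1C`, and what becomes of that number when level of theory and medium are exchanged on the same structures?

In `[CH2:9]=[CH:7][C:4](=[CH2:5])C(F)(F)F` the trifluoromethyl group sits on C4, an inner carbon of the diene, and C4 also carries the methylene end C5; the neighbouring inner carbon C7 carries the other methylene end, C9. In `CC/[CH:6]=[N:1]/C` an ethyl group sits on C6 and a methyl group on N1. Two bonds form, C5-C6 and C9-N1, and `CC[C@@H:6]1[CH2:5][C:4](C(F)(F)F)=[CH:7][CH2:9][N:1]1C` has a six-membered ring holding both. As drawn, C4-C7 rises to a double bond, and C5-C4, C7-C9 and C6-N1 each drop to a single bond. The step drawn here, read from left to right, is a hetero-Diels-Alder reaction of a diene with a heterodienophile. The transition state is endo, and its reacting atoms form a ring of six.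

Three questions stand open. How high does the saddle point lie? How far does that value move with the level on unchanged geometries? How far does it move with a continuum medium?

To put a number on it, here the level is ωB97M-V/def2-TZVP//B3LYP-D3(BJ)/def2-SVP in the gas phase, energies are told in electronic energy and a barrier is measured from the separated molecules, save where something else is named. The calculation assigns the step a 24.6 kcal/mol barrier above the separated molecules, in electronic energy at ωB97M-V/def2-TZVP//B3LYP-D3(BJ)/def2-SVP in the gas phase.

The structures now stay fixed and the level of the energy evaluation changes. Level after level on the same structures (the saddle point and the minima on both sides, from B3LYP-D3(BJ)/def2-SVP), the barrier in electronic energy above the separated molecules in the gas phase reads 18.1 kcal/mol at B3LYP-D3(BJ)/def2-SVP, 22.4 kcal/mol at B3LYP-D3(BJ)/def2-TZVP, 21.6 kcal/mol at ωB97X-D/def2-SVP, 25.3 kcal/mol at ωB97X-D/def2-TZVP and 24.6 kcal/mol at ωB97M-V/def2-TZVP. Each entry can be set against the level of the geometry itself. First, from B3LYP-D3(BJ)/def2-SVP to B3LYP-D3(BJ)/def2-TZVP//B3LYP-D3(BJ)/def2-SVP the barrier, counted from the separated molecules, rises by 4.3 kcal/mol; both barriers are in electronic energy in the gas phase. Next, from B3LYP-D3(BJ)/def2-SVP to ωB97X-D/def2-SVP//B3LYP-D3(BJ)/def2-SVP the barrier, counted from the separated molecules, rises by 3.5 kcal/mol; both barriers are in electronic energy in the gas phase. Then, from B3LYP-D3(BJ)/def2-SVP to ωB97X-D/def2-TZVP//B3LYP-D3(BJ)/def2-SVP the barrier, counted from the separated molecules, rises by 7.2 kcal/mol; both barriers are in electronic energy in the gas phase.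

What does a continuum medium do to the same saddle point? At B3LYP-D3(BJ)/def2-SVP, in electronic energy, a conductor-like polarizable continuum model of acetonitrile in place of the gas phase raises the barrier, counted from the separated molecules, by 1.1 kcal/mol. Next, at B3LYP-D3(BJ)/def2-SVP, in electronic energy, the SMD (solvation model based on density) continuum model of acetonitrile in place of the gas phase moves the barrier, counted from the separated molecules, by 0.4 kcal/mol: the two values count as about the same. Then, at B3LYP-D3(BJ)/def2-SVP, in electronic energy, a conductor-like polarizable continuum model of toluene in place of the gas phase moves the barrier, counted from the separated molecules, by 0.6 kcal/mol: the two values count as about the same. Finally, at B3LYP-D3(BJ)/def2-SVP, in electronic energy, the SMD (solvation model based on density) continuum model of toluene in place of the gas phase moves the barrier, counted from the separated molecules, by 0.4 kcal/mol: the two values count as about the same.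

Where does the step lead? The path shows a -31.2 kcal/mol reaction energy between the minima at the two ends of the path, in electronic energy at B3LYP-D3(BJ)/def2-SVP in the gas phase. The step carries a -32.3 kcal/mol reaction energy between the minima at the two ends of the path, in electronic energy at ωB97M-V/def2-TZVP//B3LYP-D3(BJ)/def2-SVP in the gas phase.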